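`C=[C:1](C)[C:6]#N.O[NH2:4]`

The ring of atoms in which the bonds change has four members at the saddle point: C1, C6, N4 and H4. The step as drawn is `C=[C:1](C)[C:6]#N.O[NH2:4]>>C=[CH:1]C.N#[C:6][NH:4]O`. In this step, as in every member of its class, a carbon-hydrogen bond forms, a carbon-nitrogen bond forms, a carbon-carbon bond breaks and a hydrogen-nitrogen bond breaks; the members are steps that start from two molecules, all from a public data set and recomputed here. Of a structure only the changing bonds, and which of them have an atom in common, decide on membership; 10 non-hydrogen atoms is the largest member's size. One molecule, `C=[C:1](C)[C:6]#N`, is methacrylonitrile. Its C1 is an alkene carbon: a double bond joins it to a methylene end, a single bond to a methyl group, and a further single bond to C6, the carbon of the cyano group. C6 has a triple bond to the cyano nitrogen and bears no hydrogen. The other molecule, `[NH2:4]O`, is hydroxylamine, whose N4 bears a hydroxyl group and two hydrogens, one of them H4. The reacting atoms are two carbons, one nitrogen and one hydrogen; C1 and C6 are bonded to each other in one molecule, N4 and H4 in the other. At C1, C1-C6 breaks and C1-H4 forms. At N4, N4-H4 breaks and C6-N4 forms. The products are propene, `C=[CH:1]C`, in which C1 bears the former H4 where the cyano group stood, and `N#[C:6][NH:4]O`, in which N4 bears the cyano group, the hydroxyl group and one hydrogen. The two barriers told here count from the separated molecules; in this class two molecules meet at the saddle point; all at B3LYP-D3(BJ)/def2-SVP in the gas phase, the geometries and harmonic frequencies too. No vibration is ever at rest; what all of them keep at absolute zero is the zero-point energy, and its change enters the barrier. -2.8 kcal/mol: that is the correction of this step, whose barrier is 80.3 kcal/mol in electronic energy and 77.5 kcal/mol with zero-point energy. Four in five of 88 counted steps of the class show a correction from -2.9 kcal/mol to -0.5 kcal/mol, median -1.9 kcal/mol; this step's correction lies inside that range. With 1.9 kcal/mol taken off, the electronic barrier met the barrier with zero-point energy within 1.4 kcal/mol in at least four of five counted steps; the same serves for a further step of the class. For this step the median correction gives 78.4 kcal/mol, the computed barrier 77.5 kcal/mol: a gap of 0.9 kcal/mol, inside the margin.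

How often such an estimate holds was counted on some computed cases of the class; for further cases it may hold less often.

On the same geometries the more reliable ωB97M-V/def2-TZVP gives this step an electronic barrier of 90.9 kcal/mol.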